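Look at the groups on the reacting atoms in `C[N+:8](=[CH2:9])[N-:4]C(=O)C(F)(F)F.COC[CH:6]=[CH2:7]>>COC[C@H:6]1[N:4](C(=O)C(F)(F)F)[N:8](C)[CH2:9][CH2:7]1`. N4 carries a trifluoroacetyl group and a formal negative charge. Its neighbour N8 carries a methyl group, a formal positive charge and a double bond to the methylene end C9. On the alkene, C6 bears the methoxymethyl group and C7 is a bare methylene end.

The step drawn here, read from left to right, is a 1,3-dipolar cycloaddition of an azomethine imine to an alkene.

Two bonds form: C9-C7 and N4-C6. C9-N8 and C7-C6 each drop to a single bond. The product holds a five-membered ring.

What would you expect from the structures alone? The forecaster reasoned that the trifluoroacetyl group would pull the negative charge into its carbonyl and leave a poorer nucleophile. It assumed that the alkene was essentially unactivated. It expected a barrier somewhat raised by the acyl group.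

So how high is the barrier? We need a convention before any number: here the level is ωB97M-V/def2-TZVP//B3LYP-D3(BJ)/def2-SVP in the gas phase, energies are told in electronic energy and a barrier is measured from the separated molecules, save where something else is named. The calculation gives a 7.1 kcal/mol barrier at ωB97M-V/def2-TZVP//B3LYP-D3(BJ)/def2-SVP in the gas phase, in electronic energy, above the separated molecules. The blind forecast of 20.0 kcal/mol for the barrier in electronic energy above the separated molecules at ωB97M-V/def2-TZVP//B3LYP-D3(BJ)/def2-SVP in the gas phase was 12.9 kcal/mol too high.

Now walk along the kinds of energy. The next rung is an 8.7 kcal/mol barrier at ωB97M-V/def2-TZVP//B3LYP-D3(BJ)/def2-SVP in the gas phase, in electronic energy with zero-point energy, above the separated molecules. What is the enthalpy of activation? It is the heat content of the saddle point minus that of the starting molecules, with vibrational, rotational and translational energy included. Here you meet an 8.1 kcal/mol barrier at ωB97M-V/def2-TZVP//B3LYP-D3(BJ)/def2-SVP in the gas phase, in enthalpy, above the separated molecules. The following rung shows a 22.5 kcal/mol barrier at ωB97M-V/def2-TZVP//B3LYP-D3(BJ)/def2-SVP in the gas phase, in free energy (harmonic, 1 atm), above the separated molecules. Treat the low modes differently and you read a 23.0 kcal/mol barrier at ωB97M-V/def2-TZVP//B3LYP-D3(BJ)/def2-SVP in the gas phase, in free energy (low modes after Grimme, 1 atm), above the separated molecules. Change the standard state as well and you arrive at a 21.1 kcal/mol barrier at ωB97M-V/def2-TZVP//B3LYP-D3(BJ)/def2-SVP in the gas phase, in free energy (low modes after Grimme, 1 M), above the separated molecules.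

From where do you count? Every value so far starts from the separated molecules. Move the zero and you read an 11.6 kcal/mol barrier at ωB97M-V/def2-TZVP//B3LYP-D3(BJ)/def2-SVP in the gas phase, in electronic energy, above the complex of the two partners. Its companion is a 13.7 kcal/mol barrier at ωB97M-V/def2-TZVP//B3LYP-D3(BJ)/def2-SVP in the gas phase, in free energy (low modes after Grimme, 1 atm), above the complex of the two partners.

And where does the step lead? The forecaster reasoned that swapping two pi bonds for two sigma bonds should release much energy. It thought the lost delocalization of the acylated dipole would temper that release. It concluded that the step would be clearly exothermic.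

The path ends at a reaction energy of -39.0 kcal/mol at ωB97M-V/def2-TZVP//B3LYP-D3(BJ)/def2-SVP in the gas phase, in electronic energy, between the minima at the two ends of the path. The geometry level has a reaction energy of -35.4 kcal/mol at B3LYP-D3(BJ)/def2-SVP in the gas phase, in electronic energy, between the minima at the two ends of the path. The calculation also holds a reaction energy of -49.6 kcal/mol at ωB97M-V/def2-TZVP//B3LYP-D3(BJ)/def2-SVP in the gas phase, in electronic energy, between the separate, relaxed molecules of the two sides. The blind forecast of -32.0 kcal/mol for the reaction energy in electronic energy between the separate, relaxed molecules of the two sides at ωB97M-V/def2-TZVP//B3LYP-D3(BJ)/def2-SVP in the gas phase was 17.6 kcal/mol too high.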